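`C[C:4]1=[CH:3][C@@H:5]2[C:8](=O)[O:9][C@H:2]1[CH:11]=[C:7]2c1ncco1`

Study notes, bridged lactone losing its bridge. Reading the drawing: the methyl group sits on C4 and the oxazole ring sits on C7. C4 is double-bonded to C3 and joined to bridgehead C2. C7 is double-bonded to C11 and joined to the other bridgehead, C5. A two-atom bridge spans C5 and C2, made of the carbonyl carbon C8 and the ring oxygen O9. The step as drawn: `C[C:4]1=[CH:3][C@@H:5]2[C:8](=O)[O:9][C@H:2]1[CH:11]=[C:7]2c1ncco1>>C[c:4]1[cH:3][cH:5][c:7](-c2ncco2)[cH:11][cH:2]1.O=[C:8]=[O:9]`. As drawn, from left to right, this step is a retro-Diels-Alder loss of carbon dioxide from the bicyclic adduct of a 2-pyrone and an alkyne. The two bonds that break are C5-C8 and C2-O9. The bridge leaves as carbon dioxide. The ring left behind has six members and carries the methyl group and the oxazole ring.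

From the structures alone, the forecaster reasoned that the new ring and the carbon dioxide would make the step strongly downhill, so the transition state should lie early. The forecaster reasoned that C2-O9 would be the weaker bond and should stretch first. Positive character at C2 should spread into the neighbouring C3-C4 double bond, and the departing oxygen would become a carboxylate-like end. The forecaster judged that negative or radical character on C5 would get weaker help from the oxazole group on C7. One transition state with no intermediate was expected. The forecaster reasoned that six electrons moving in a cycle and the stabilization of the new ring should keep the barrier down. The remaining cost should be the initial stretching of the carbon-oxygen bond.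

Now along the path. Unless something else is named, an energy here is an electronic energy at B3LYP-D3(BJ)/def2-SVP in the gas phase, and a barrier is counted from the minimum at the reactant end of the path. The bond orders are of Wiberg's kind, in the IAO basis and the charges are IAO charges. The bonds to watch are C5-C8 and C2-O9. At 1% of the stretch of the path in which the bonds change the electronic energy at B3LYP-D3(BJ)/def2-SVP in the gas phase is 4.1 kcal/mol above the minimum at the reactant end of the path, with C5-C8 at 1.56 Å (bond order 0.88), C2-O9 at 1.57 Å (0.82).

Where does the transition state lie? The transition state comes at 35% of the stretch of the path in which the bonds change. The blind forecast that the transition state would be early holds: judged by how far the bond changes have come at the transition state, 38% on average (under 40% early, over 60% late), the transition state is early; the per cent of the stretch says where it lies on the way, which is another measure.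

How high is the climb? The calculation gives a 19.8 kcal/mol barrier in electronic energy above the minimum at the reactant end of the path at ωB97M-V/def2-TZVP//B3LYP-D3(BJ)/def2-SVP in the gas phase. Beside it stands a 14.7 kcal/mol barrier in electronic energy above the minimum at the reactant end of the path at B3LYP-D3(BJ)/def2-SVP in the gas phase. The blind forecast of 22.0 kcal/mol for the barrier in electronic energy above the minimum at the reactant end of the path at B3LYP-D3(BJ)/def2-SVP in the gas phase came out 7.3 kcal/mol too high.

Do C2-O9 and C5-C8 change together or one after the other? The blind forecast that C2-O9 would change before C5-C8 along the path holds: along the path C2-O9 changes before C5-C8. At the transition state, C2-O9 is further along than C5-C8 at the transition state. For the two bonds separately, C2-O9 reaches half of its change at 35% of the stretch of the path in which the bonds change, and C5-C8 reaches half of its change at 52% of that stretch. As for the profile, the blind forecast that the path would run in one stage holds: the path has a single stage.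

Back to C5-C8 and C2-O9 further down the path. At 76% of the stretch of the path in which the bonds change the electronic energy at B3LYP-D3(BJ)/def2-SVP in the gas phase is 7.6 kcal/mol below the minimum at the reactant end of the path, with C5-C8 at 2.13 Å (bond order 0.20), C2-O9 at 2.25 Å (0.06). At 76% of that stretch the path is not yet at its end: the energy there lies 44.2 kcal/mol above the minimum at the product end of the path. Overall the step has a -51.8 kcal/mol reaction energy in electronic energy between the minima at the two ends of the path at B3LYP-D3(BJ)/def2-SVP in the gas phase.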